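`c1cc([C+]([CH:4]=[CH2:7])[CH:3]=[CH2:8])co1>>c1cc(C2=[CH:3][CH2:8][CH2:7][CH+:4]2)co1`

`Fc1c(F)c(F)c([C+]([CH:4]=[CH2:7])[CH:3]=[CH2:8])c(F)c1F>>Fc1c(F)c(F)c(C2=[CH:3][CH2:8][CH2:7][CH+:4]2)c(F)c1F`

The two reactions drawn here belong to one class: read from left to right, each is a 4 pi electrocyclic ring closure of a pentadienyl cation.

The single change between the two structures is the ring group on the central carbon of the cation: a 3-furyl group in the 3-furyl member, a pentafluorophenyl group in the pentafluorophenyl member. The 3-furyl group is a five-membered ring of four carbons and one oxygen, attached through a ring carbon that has no bond to the oxygen. The pentafluorophenyl group is a six-membered carbon ring with a fluorine on each of the five carbons beyond the point of attachment. Each reactant carries its formal positive charge on the central carbon, which also bears two vinyl arms: C4 is double-bonded to C7 in one arm, and C3 is double-bonded to C8 in the other, with C4 and C3 attached to the central carbon. In both reactions the new bond C7-C8 forms between the two terminal carbons, and no bond is drawn as breaking. C7-C4 drops to a single bond, and C3-C8 drops to a single bond. As drawn, a double bond then joins the central carbon to C3, and the formal positive charge stands on C4. The changed group sits next to C3 and C4, on a carbon that is neither end of C7-C8, with C4 between it and C7 and C3 between it and C8. Each product is a cation with a five-membered all-carbon ring, and the ring group of its member is a substituent on that ring.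

Gaps of 1.0 kcal/mol or less are left uncalled; no structure is optimised anew in the solvent model: the geometries are the gas-phase ones; electronic energy and the level B3LYP-D3(BJ)/def2-SVP apply to every barrier here; for either member a barrier is the height above the reactant at its lowest located minimum.

In the gas phase one finds a barrier of 16.1 kcal/mol for the 3-furyl member and of 9.4 kcal/mol for the pentafluorophenyl member, a gap of 6.7 kcal/mol with the pentafluorophenyl member as the lower.

The 3-furyl member comes to a barrier of 14.2 kcal/mol in a conductor-like polarizable continuum model of toluene, the pentafluorophenyl member to one of 7.4 kcal/mol; between the two lies a gap of 6.8 kcal/mol, the pentafluorophenyl member being the lower.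

Set against the gas phase, the conductor-like model of toluene moves the 3-furyl member's barrier by -1.9 kcal/mol and the pentafluorophenyl member's by -2.0 kcal/mol; taken as the pentafluorophenyl member's barrier less the 3-furyl member's, the gap is -6.7 kcal/mol in the gas phase and -6.8 kcal/mol in the conductor-like model of toluene, a move of 0.1 kcal/mol.

For the 45 pairs counted in this class, which 32 reactions make up, by size, the median move is 1.4 kcal/mol for a barrier and 0.6 kcal/mol for a gap, and eight gaps of ten move by 1.0 kcal/mol or less; the order that is called in the gas phase, in 40 pairs, stands in the conductor-like model of toluene in 38, is turned round in none and is too close to call in 2; the count takes in this pair too.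

Where a further pair of the class comes in, take the gap in the gas phase as the estimate of the gap in the conductor-like model of toluene, usually to within 1.0 kcal/mol; a single barrier is another matter: its median move, 1.4 kcal/mol, is at least twice the gap's, 0.6 kcal/mol; these numbers leave aside how near the continuum model comes to the truth.

Worked on this pair: a move of 0.1 kcal/mol, within the allowance of 1.0 kcal/mol; the order of the two holds, with the pentafluorophenyl member the lower in the gas phase as in the conductor-like model of toluene.

How often such an estimate holds was counted on some computed cases of the class; for further cases it may hold less often.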